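The question is which bonds change in `C[C:1]1(C)[CH:9]=[C:3](c2ccco2)[CH:5]=[CH:2][S:7]1>>C[C:1](C)=[CH:9]/[C:3](c1ccco1)=[CH:5]\[CH:2]=[S:7]`, where the transition state lies and how high the barrier stands.

In the reactant, C1 carries two methyl groups and is bonded to S7 and to C9. C3 carries the furyl group and stands between C9 and C5, while C2 joins C5 to S7. C2, C5 and C9 each carry one hydrogen. In the open chain as drawn, C1 still bears the two methyl groups at one end, C3 keeps the furyl group, and C2 carries S7 at the other end as a thiocarbonyl group. S7-C1 breaks, S7-C2 rises to a double bond, C1-C9 rises to a double bond and C3-C5 rises to a double bond, while C9-C3 drops to a single bond and C5-C2 drops to a single bond.

As drawn, from left to right, this step is a six-electron ring opening of a 2H-thiopyran, in which the bond from sulfur to the saturated ring carbon breaks, to an open-chain thiocarbonyl compound with a cis middle double bond.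

The forecaster reasoned that the double bonds would shift in the same motion as the bond to sulfur breaks. It expected a single transition state, no intermediate and a path in one stage. The forecaster judged the opening to be uphill and pictured C1 rotating on the way to the open chain. It expected a late transition state, with S7-C1 already stretched and the thiocarbonyl group partly formed. The forecaster argued that the two methyl groups on C1 would lower the barrier. It reasoned that the weak carbon-sulfur double bond of the product would offset that help. It expected a barrier close to the figure it assumed for ring openings of this kind.

For the path, the setting, unless another is named: electronic energy, B3LYP-D3(BJ)/def2-SVP, the gas phase, with a barrier measured from the minimum at the reactant end of the path. Bond orders are Wiberg bond orders in the IAO basis and charges are IAO charges.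

The bond to watch is S7-C1: the point at 2% of the stretch of the path in which the bonds change has an electronic energy at B3LYP-D3(BJ)/def2-SVP in the gas phase of 4.7 kcal/mol above the minimum at the reactant end of the path, with 2.00 Å for S7-C1 (bond order 0.88).

Where does the transition state lie? The transition state is reached at 62% of the stretch of the path in which the bonds change. Back at S7-C1, the point at 62% of the stretch of the path in which the bonds change has an electronic energy at B3LYP-D3(BJ)/def2-SVP in the gas phase of 19.7 kcal/mol above the minimum at the reactant end of the path, with 2.59 Å for S7-C1 (bond order 0.30).

The path goes on beyond the point at 62% of that stretch: the energy there is still 5.5 kcal/mol above the minimum at the product end of the path. The step as a whole has a reaction energy of 14.2 kcal/mol at B3LYP-D3(BJ)/def2-SVP in the gas phase, in electronic energy, between the minima at the two ends of the path.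

How high is the barrier? The calculation gives a barrier of 28.5 kcal/mol at ωB97M-V/def2-TZVP//B3LYP-D3(BJ)/def2-SVP in the gas phase, in electronic energy, above the minimum at the reactant end of the path. The path itself has a barrier of 19.7 kcal/mol at B3LYP-D3(BJ)/def2-SVP in the gas phase, in electronic energy, above the minimum at the reactant end of the path. The blind forecast of 31.0 kcal/mol for the barrier in electronic energy above the minimum at the reactant end of the path at B3LYP-D3(BJ)/def2-SVP in the gas phase turned out 11.3 kcal/mol too high.

As for the position of the saddle point, the blind forecast that the transition state would be late holds: judged by how far the bond change has come at the transition state, 70% (under 40% early, over 60% late), the transition state is late; the per cent of the stretch says where it lies on the way, which is another measure. The blind forecast that the path would run in one stage holds: the path runs in one stage.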